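The groups at the reacting atoms can be read off the drawing: `CC[N+:5]([B-:3](F)(F)[CH2:1][CH:2]=[CH2:8])=[C:4](C)C>>CC[N:5]([B:3](F)F)[C:4](C)(C)[CH2:8][CH:2]=[CH2:1]`.

The step drawn here, read from left to right, is a transfer of the allyl group from boron to the imine carbon within the adduct of an allylborane with an imine, over a ring of six, giving an aminoborane.

What surrounds boron and nitrogen in the reactant? B3 bears two fluorines and C1, the methylene end of the allyl group, and it carries the negative formal charge. N5 bears an ethyl group and the positive formal charge, and it is bonded to both B3 and C4.

What sits at the two carbons that become joined? C4 carries two methyl groups and is double-bonded to N5. C8 is the terminal alkene carbon of the allyl group, double-bonded to C2.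

Which bonds change? C8-C4 forms and C1-B3 breaks. C2-C1 rises to a double bond, while C8-C2 and N5-C4 each drop to a single bond.

What does the product look like at these atoms? B3 and N5 carry no formal charge, and B3 bears its two fluorines and N5. The allyl group is bound to C4 through C8, and C1 is its terminal alkene carbon.

The barriers told here are electronic energies, all at B3LYP-D3(BJ)/def2-SVP; the zero of every barrier is the reactant at its lowest located minimum; a solvent model enters by single points alone, on the geometries optimised in the gas phase.

This step's barrier stands at 13.0 kcal/mol in the gas phase and at 14.8 kcal/mol in a conductor-like polarizable continuum model of toluene, a shift of +1.8 kcal/mol with the change of medium.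

With 81 steps of this class counted, a median shift of +1.2 kcal/mol is found, and a span of +0.5 kcal/mol to +1.8 kcal/mol for eight of ten; this step belongs to those counted and lies at the upper edge of that span.

Turning to a further step of this class, the barrier in the gas phase plus 1.2 kcal/mol serves as the estimate of the one in the conductor-like model of toluene, in most cases within 0.7 kcal/mol, the span's greatest distance from the median; the margin is as wide as the shift scatters in the class and says nothing of a model's accuracy; the margin of this class is larger than half of its median shift (0.7 kcal/mol against 1.2 kcal/mol): in eight of ten counted steps the barrier shifts the same way, by +0.5 kcal/mol at one end and +1.8 kcal/mol at the other.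

With this step's own numbers the rule reads 13.0 kcal/mol plus 1.2 kcal/mol, or 14.2 kcal/mol; the barrier computed in the conductor-like model of toluene is 14.8 kcal/mol, and that leaves 0.6 kcal/mol, inside the margin; had nothing been added, 1.8 kcal/mol would lie between the two.

How often such an estimate holds was counted on some computed cases of the class; for further cases it may hold less often.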